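Which bonds form and which break? I start with the first reaction: `[H]/N=[C:7](\[O:13]N)[NH:10][CH:12]=C>>N=[C:7]=[NH:10].C=[CH:12][O:13]N`. One bond forms here, C12-O13. Two bonds break, N10-C12 and C7-O13. N10-C7 rises to a double bond. That is my list, and I commit to it. Now I read the atoms one by one. C7 is the central carbon of the reactant. It holds three neighbours, all of them heteroatoms: an imine nitrogen with one hydrogen, N10, and O13. O13 bears an amino group, so that oxygen stands between C7 and a nitrogen. N10 bears one hydrogen and a vinyl group. C12 is the vinyl carbon on N10, and a terminal methylene is double-bonded to it. I count seven heavy atoms: three carbons, three nitrogens and one oxygen. So the vinyl group leaves N10 and ends on O13. Put the other way round, the oxygen with its amino group leaves C7 and ends on C12. C7 keeps both of its nitrogens. At the end two molecules stand where one stood. One is a carbon with a double bond to each of two nitrogens, and each nitrogen bears one hydrogen. That carbon is C7, and N10 is one of those nitrogens. The other molecule is a vinyl group on an oxygen, with the amino group on the other side of that oxygen: C12 now bears O13. The double bond of the vinyl group is there on both sides of the arrow. Every hydrogen stays on the atom that held it at the start, and no bond on my list goes to a hydrogen. At the transition state the reacting atoms form a ring of four atoms: C7, N10, C12 and O13.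

Which bonds form and which break in the second reaction? Here it is: `CC[CH2:3][NH:5][CH2:4][CH2:8]O>>CC/[CH:3]=[NH+:5]\[CH2-:4].O[CH3:8]`. One bond forms, C8-H3. Two bonds break, C8-C4 and C3-H3. C3-N5 rises to a double bond. The reactant is an open chain, with no ring in it and no formal charge. N5 is an amine nitrogen with one hydrogen of its own and two carbon neighbours, C3 and C4. C3 belongs to a propyl group: it bears two hydrogens, H3 among them, and an ethyl group. C4 is a methylene bonded to C8, and C8 is a methylene that bears a hydroxyl group. So the arm on that side of N5 is a two-carbon alcohol. I count seven heavy atoms again: five carbons, one nitrogen and one oxygen. H3 leaves C3 and ends on C8. C8 leaves C4 and takes its hydroxyl group along. What comes away is methanol: C8 with its hydroxyl group, its two own hydrogens and the former H3. What stays is the chain around N5. C3 now has one hydrogen, its ethyl group and a double bond to N5. N5 keeps its hydrogen and carries a formal plus charge. C4 is a methylene end with a formal minus charge. The two charges sit on neighbouring atoms and cancel, so that product is neutral as a whole. At the transition state the reacting atoms form a ring of five atoms: H3, C3, N5, C4 and C8.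

Now I lay the two drawings next to each other. Each has one reactant on the left and two products on the right. Each has one bond forming and two breaking. Each reactant is an open chain with seven heavy atoms. The first reaction breaks a carbon-nitrogen bond and a carbon-oxygen bond, and it forms a carbon-oxygen bond. The second reaction breaks a carbon-carbon bond and a carbon-hydrogen bond, and it forms a carbon-hydrogen bond. So in each a bond of one kind goes at one place and a bond of the same kind comes at another. The first reaction ends in two molecules without formal charges. The second reaction ends in methanol and a molecule with a plus and a minus on neighbouring atoms. The ring of reacting atoms holds carbon, nitrogen and oxygen in the first reaction, and carbon, nitrogen and hydrogen in the second.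

Read across the two drawings, in the second reaction a hydrogen is among the atoms whose bonds form or break, in the first reaction none is; both start from one molecule and end as more than one; the two are paired because their electronic barriers lie within 5.0 kcal/mol, their heavy atoms within three, they share no molecule and are not of one class.

Each barrier is counted from the minimum at the reactant end of the path; all stand at ωB97M-V/def2-TZVP on geometries from B3LYP-D3(BJ)/def2-SVP in the gas phase. Temperature 298.15 K; zero-point and thermal terms from a frequency calculation at B3LYP-D3(BJ)/def2-SVP.

For the first reaction, in kcal/mol: 84.0 in electronic energy, 79.8 with zero-point energy, 79.9 as an enthalpy, 80.0 as a free energy (harmonic, 1 atm), 79.8 as a free energy (low modes after Grimme, 1 M).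

From electronic energy to free energy, the second reaction's barrier in kcal/mol reads 87.4 (electronic energy), 82.2 (zero-point energy added), 82.4 (enthalpy), 82.4 (free energy, harmonic, 1 atm), 82.1 (free energy, low modes after Grimme, 1 M).

I look at the left side of each drawing again, and one structure stands there in each reaction. A move of the standard state from 1 atm to 1 M changes neither free-energy barrier: one species goes in and one saddle point comes out in each reaction. What is left of the last step once the standard state is set aside, -0.2 in the first reaction and -0.3 kcal/mol in the second, is the low modes' treatment after Grimme.

The second reaction's barrier is the higher in both: by 3.4 kcal/mol in electronic energy and by 2.3 kcal/mol in free energy (low modes after Grimme, 1 M), a gap narrower by 1.1 kcal/mol. Zero-point energy gives +1.0, the step to enthalpy -0.1, the step to free energy +0.1 and the last step +0.1 kcal/mol to the first reaction's barrier less the second's: in sum +1.1 kcal/mol, from -3.4 kcal/mol in electronic energy to -2.3 kcal/mol in free energy (low modes after Grimme, 1 M); a plus raises the first reaction's barrier against the second's. The largest of the four parts is that of zero-point energy; in 81 of every 100 pairs of this kind (a hydrogen at the changing bonds in one reaction alone; both from one molecule to more than one) drawn as this one is, computed alike, in which one step leads at all, the same step leads. With zero-point energy the second reaction's barrier changes by -5.2 and the first reaction's by -4.2 kcal/mol: the lower step, by 1.0 kcal/mol, is the second reaction's.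

In the second reaction, C3-H3 breaks at the carbon next to N5, on the propyl side of the chain. Above 2,500 cm-1 the first reaction has seven modes in the reactant and seven at the saddle point, the second thirteen and twelve; in both the first count equals the number of bonds to hydrogen atoms; in the second reaction one bond to hydrogen breaks, C3-H3, and one such mode is missing at the saddle point; in the first reaction none breaks and none is missing.

Both drawings carry bonds to hydrogen, and I part their stretches from everything else: the first reaction's zero-point step has -0.1 from the modes above 2,500 cm-1 and -4.1 kcal/mol from all other modes together, the second's -3.6 and -1.6 kcal/mol: the part of the modes above 2,500 cm-1 is the lower in the second reaction, by 3.5 kcal/mol.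

In my own pair, H3 goes from C3 to C8 in the second reaction alone, and the zero-point step is the lower where a hydrogen is among the atoms whose bonds form or break, as in 82 of 100 pairs of this kind; here every pair of the kind is counted, whichever step leads, and only the two zero-point steps are compared. The modes above 2,500 cm-1 are the stretches of the bonds to hydrogen; in the second reaction the hydrogen whose bond breaks has no such stretch at the saddle point, and that stretch's zero-point energy comes off the barrier; all other modes together take back 2.5 kcal/mol of the 3.5 kcal/mol that the modes above 2,500 cm-1 put between the two zero-point steps.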